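`C1CCC([C:4]([CH:10]=[C:2]=[O:9])=[O:1])C1.C[C:6]#[CH:8]>>C[c:6]1[c:2](=[O:9])[cH:10][c:4](C2CCCC2)[o:1][cH:8]1`

`c1ccc(O[C:4]([CH:10]=[C:2]=[O:9])=[O:1])cc1.C[C:6]#[CH:8]>>C[c:6]1[c:2](=[O:9])[cH:10][c:4](Oc2ccccc2)[o:1][cH:8]1`

The pair shown is made of two reactions of a single class: from left to right as drawn, a [4+2] cycloaddition of an alpha-oxoketene with an alkyne to a 4H-pyran-4-one each time.

The single change between the two: the group on C4, a cyclopentyl ring in the cyclopentyl member, a phenoxy group in the phenoxy member. The cyclopentyl member joins C4 to a ring carbon of the cyclopentyl group; the phenoxy member joins C4 to the oxygen of the phenoxy group, and that oxygen carries the benzene ring.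

Left-hand side, in both: two separate molecules. One is the alpha-oxoketene, where C4 carries O1 as a carbonyl oxygen and links through C10 to the ketene unit C2 and O9. The other is the alkyne, with its triple bond between C6 and C8, a methyl group on C6 and a hydrogen on C8.

Right-hand side, in both: one molecule, a six-membered ring with one oxygen in it. Going round: O1, C8, C6, C2, C10, C4.

New bonds, the same in both members: O1-C8 forms and C2-C6 forms. No bond is broken outright. Of the bonds already there, O1-C4 drops to a single bond, C4-C10 rises to a double bond, C10-C2 drops to a single bond, and C8-C6, triple on the left, is double on the right.

The changed group sits directly on C4, an atom whose bonds change: on the left on the carbonyl carbon, on the right on the ring carbon between O1 and C10. C4 is bonded to O1, one end of the new O1-C8 bond.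

Only the level changes; the reaction energies stay electronic and in the gas phase; lower means more negative or less positive, and a lower member is named only where the two differ by more than 1.0 kcal/mol; both reaction energies are defined alike: the difference between the separate, relaxed molecules of the two sides, with the left-hand side subtracted; reactants and products keep the structures optimised at B3LYP-D3(BJ)/def2-SVP, at whichever level their energy is computed.

The cyclopentyl member has a reaction energy of -62.3 kcal/mol at B3LYP-D3(BJ)/def2-SVP, the phenoxy member one of -49.6 kcal/mol: the cyclopentyl member is lower in reaction energy by 12.7 kcal/mol.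

The reaction energies at ωB97M-V/def2-TZVP are -56.3 kcal/mol (the cyclopentyl member) and -44.3 kcal/mol (the phenoxy member): a difference of 12.0 kcal/mol, and the cyclopentyl member lies lower.

Run the phenoxy member's reaction forwards and the cyclopentyl member's backwards, on paper: the energy of that exchange is the phenoxy member's reaction energy less the cyclopentyl member's.

Between B3LYP-D3(BJ)/def2-SVP and ωB97M-V/def2-TZVP the shifts in reaction energy are +6.0 kcal/mol for the cyclopentyl member, +5.3 kcal/mol for the phenoxy member; the difference between the two changes by 0.7 kcal/mol, from +12.7 kcal/mol to +12.0 kcal/mol.

In this class, where 333 pairs of 229 reactions are counted, the median sizes are 6.0 kcal/mol for the shift of a reaction energy and 0.6 kcal/mol for the change of a difference; in eight pairs out of ten the change stays at 1.4 kcal/mol or less; a lower member can be named at B3LYP-D3(BJ)/def2-SVP in 217 pairs: at ωB97M-V/def2-TZVP the same member is lower in 194, the other in none, and the call is too close in 23; this pair is part of that count.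

On a further pair from this class, no correction is applied: the difference at B3LYP-D3(BJ)/def2-SVP is taken over at ωB97M-V/def2-TZVP, and eight times out of ten that misses by 1.4 kcal/mol or less; of the 217 ranked pairs the ranking survives in 194; for a single reaction energy the median shift is 6.0 kcal/mol, two times the difference's 0.6 kcal/mol or more; the accuracy of either level is not what these counts test.

Held against that rule, this pair's difference changes by 0.7 kcal/mol, within the rule's 1.4 kcal/mol; and the cyclopentyl member keeps the lower reaction energy from B3LYP-D3(BJ)/def2-SVP to ωB97M-V/def2-TZVP.

How often such an estimate holds was counted on some computed cases of the class; for further cases it may hold less often.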